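`Cl[C:1]#[N+:8][O-:6].C=CC(=O)[CH:4]=[CH2:7]`

Chlorine sits on C1 of the first partner, `Cl[C:1]#[N+:8][O-:6]`; C1 is triple-bonded to N8, which bears a formal positive charge, and O6 on N8 bears a formal negative charge, the arrangement of a nitrile oxide. The second partner, `C=CC(=O)[CH:4]=[CH2:7]`, is divinyl ketone: a carbonyl group with a vinyl group on each side. One of those vinyl groups is labelled: C4 is its carbon next to the carbonyl group, and C7 is its terminal methylene end. The reaction as drawn is `Cl[C:1]#[N+:8][O-:6].C=CC(=O)[CH:4]=[CH2:7]>>C=CC(=O)[C@H:4]1[C:1](Cl)=[N:8][O:6][CH2:7]1`.

Reading across the arrow, C1 is joined to C4 and O6 is joined to C7, so two bonds form. These new bonds tie the two ends of the chain C1, N8, O6 to the two carbons of the labelled vinyl group. C1-N8 drops to a double bond, and C4-C7 drops to a single bond. The formal charges on N8 and O6 are gone in the product, `C=CC(=O)[C@@H:4]1[CH2:7][O:6][N:8]=[C:1]1Cl`, which has a ring of five atoms: O6, N8, C1, C4 and C7. The chlorine stays on C1, and C4 is now a ring carbon that carries the carbonyl group. The orientation can be read directly: the carbon bearing the carbonyl group lies next to the carbon bearing chlorine, and the methylene end lies next to the ring oxygen. The second vinyl group stands unchanged on the product side. At the saddle point the reacting atoms form a ring of five atoms, and the carbonyl group is s-cis to the reacting double bond beside it. How high is the barrier to that saddle point?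

Each number in a solvent rests on single points at the gas-phase geometries, in electronic energy at B3LYP-D3(BJ)/def2-SVP, and is set against the gas phase; the barrier is counted from the complex of the two partners; up to 0.5 kcal/mol counts as about the same. The calculation finds a barrier of 9.1 kcal/mol in the gas phase for this step. In the conductor-like model acetonitrile lowers the barrier by 0.9 kcal/mol and toluene lowers it by 0.5 kcal/mol: the second counts as about the same as in the gas phase. In SMD acetonitrile lowers the barrier by 1.5 kcal/mol and toluene lowers it by 0.7 kcal/mol. For acetonitrile SMD leaves the barrier 0.6 kcal/mol below the conductor-like model's, the larger of the two gaps between the models. Charges are IAO charges. The labelled atoms are C1, N8 and O6 of the chlorine-bearing partner and C4 and C7 of the labelled vinyl group; at them C1-C4 and O6-C7 form, C1-N8 drops to a double bond and C4-C7 drops to a single bond. The labelled atoms bear 0.21 e less charge, whatever its sign, at the transition state than at the reactant end of the path. Of every 100 steps computed alike whose labelled atoms bear over 0.10 e less charge, signs aside, at the transition state, acetonitrile in the conductor-like model lowers the barrier in 31, leaves it about the same in 36 and raises it in 33: this step is one of the 31 with the lower barrier; in SMD acetonitrile lowers this step's barrier.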